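Let us begin at the whiteboard with what the forecaster has. The forecaster sees the structures, the bonds that change, the level, the medium and the question put to it, and no number from the calculation at all. So we draw what it sees, and we keep the numbers covered for now.

On the board we write `O=[S@@:4]1[O:1][CH2:9][CH:2]=[CH:5][C@@H:7]1c1ccoc1>>O=[S:4]=[O:1].c1cc(/[CH:7]=[CH:5]\[CH:2]=[CH2:9])co1`.

The step drawn here, read from left to right, is a retro-hetero-Diels-Alder loss of sulfur dioxide from a sultine to a diene.

We read the left side first. It is a six-membered ring, and walking around it with the marker we pass S4, O1, C9, C2, C5 and C7 before we arrive back at S4. The ring has a double bond between C2 and C5. S4 carries a further oxygen outside the ring, C9 is a methylene end attached to O1, and C7 bears the furyl group. On the right side we have sulfur dioxide and an open diene that still holds the furyl group on C7.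

Comparing the two sides, two bonds break, C7-S4 and C9-O1. The rest of the drawing changes with them. C7-C5 rises to a double bond, C2-C9 rises to a double bond, O1-S4 rises to a double bond, and C5-C2 drops to a single bond.

Now we retell the forecast, with the numbers still covered. The forecaster reasoned that the two breaking bonds differed in nature. It thought the carbon-sulfur bond long and relatively weak. It thought the carbon-oxygen bond shorter but highly polarized. The forecaster expected C9-O1 to stretch proportionally more against its starting length. It expected C7-S4 to end at the longer absolute distance because that bond started out longer. The forecaster reasoned that the furyl group should help by conjugating with the developing double bond between C5 and C7. It also thought that the group should stabilize partial positive or radical character at C7. The forecaster judged that stable products should keep the step thermally accessible. It pictured the two bonds about equally broken at the saddle point, and it concluded that the transition state should be central.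

Now we uncover the calculation and take one thing at a time. The path has a single stage.

We begin with the sulfur side of the ring. The optimised structures have C7-S4 at 2.00 Å at the reactant end of the path and then C7-S4 at 2.58 Å at the transition state. The forecast of 2.40 Å for C7-S4 came out 0.18 Å too short.

We move across the ring to the oxygen side, where the path carries C9-O1 at 1.44 Å at the reactant end of the path and then C9-O1 at 1.87 Å at the transition state. On that carbon-oxygen distance, the forecast of 2.25 Å for C9-O1 came out 0.38 Å too long.

How far have the bonds come at the saddle point? By bond order is meant the Wiberg bond order in the IAO basis, by charge the IAO charge, at B3LYP-D3(BJ)/def2-SVP. The two breaking bonds appear as C7-S4 with a bond order of 0.27 at the transition state and C9-O1 with a bond order of 0.48. Along the carbon chain we read C7-C5 with a bond order of 1.37, C2-C9 with a bond order of 1.34 and C5-C2 with a bond order of 1.48. Inside the departing fragment stands O1-S4 with a bond order of 1.09.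

The pair of atoms leaving from the ring begins with 1.19 e on S4 at the reactant end of the path and -0.55 e on O1. The saddle point has 1.15 e on S4 at the transition state and -0.64 e on O1.

We return to the two breaking bonds. C7-S4 stands at 65% of its change in bond order, and C9-O1 stands at 49% of its change in bond order. The two breaking bonds have made 57% of their change in bond order on average. The blind forecast that the transition state would be central holds: the transition state is central.

That leaves the energy, which we have kept for the end of the board. What follows is electronic energy at ωB97M-V/def2-TZVP on geometries from B3LYP-D3(BJ)/def2-SVP in the gas phase wherever nothing else is named, with each barrier counted from the reactant at its lowest located minimum. The path computed for this step runs through the exo saddle point, though the endo one is lower in energy. For the overall step, the calculation has a 7.9 kcal/mol reaction energy in electronic energy between the separate, relaxed molecules of the two sides at ωB97M-V/def2-TZVP//B3LYP-D3(BJ)/def2-SVP in the gas phase.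

What does a continuum medium do to the barrier? Going from the gas phase to the SMD (solvation model based on density) continuum model of acetonitrile at B3LYP-D3(BJ)/def2-SVP, in electronic energy, moves the barrier, counted from the reactant at its lowest located minimum, by 0.2 kcal/mol, which counts as about the same. Going from the gas phase to the SMD (solvation model based on density) continuum model of toluene at B3LYP-D3(BJ)/def2-SVP, in electronic energy, moves the barrier, counted from the reactant at its lowest located minimum, by 0.2 kcal/mol, which counts as about the same.

And how high is the barrier itself? The barrier in electronic energy above the reactant at its lowest located minimum in the gas phase, always with the saddle point and the minima on both sides as optimised at B3LYP-D3(BJ)/def2-SVP, comes to 20.4 kcal/mol at B3LYP-D3(BJ)/def2-SVP, 32.4 kcal/mol at M06-2X/6-31G(d), 29.9 kcal/mol at M06-2X/def2-TZVP, 31.0 kcal/mol at ωB97X-D/def2-SVP and 30.7 kcal/mol at ωB97M-V/def2-TZVP. The blind forecast of 24.0 kcal/mol for the barrier in electronic energy above the reactant at its lowest located minimum at ωB97M-V/def2-TZVP//B3LYP-D3(BJ)/def2-SVP in the gas phase came out 6.7 kcal/mol too low.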